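`COC(=O)C[C@H:5](C(C)C)[C:3](=O)[CH:7]=[N+:1]=[N-:4]>>COC(=O)C[C@H:5](C(C)C)[CH:7]=[C:3]=O.[N:1]#[N:4]`

`CC(C)[C@H:5](C(F)F)[C:3](=O)[CH:7]=[N+:1]=[N-:4]>>CC(C)[C@H:5](C(F)F)[CH:7]=[C:3]=O.[N:1]#[N:4]`

The two reactions shown share their class: either one, taken from left to right as drawn, is a Wolff rearrangement.

The (methoxycarbonyl)methyl member and the difluoromethyl member share one reacting framework and change it in the same way. On the left-hand side of each stands a single molecule, a diazo ketone: C5 is bonded to the carbonyl carbon C3, and C3 to C7, a carbon that carries one hydrogen and the diazo unit of N1 and N4, with a positive formal charge on N1 and a negative one on N4. On the right-hand side of each stand two molecules: a ketene, in which C7 is bonded to C5 and doubly to C3, and dinitrogen, made of N1 and N4. The right-hand side has a new bond, C5-C7. C5-C3 breaks, and C7-N1 breaks. C3-C7 rises to a double bond, and N1-N4, drawn double on the left-hand side, is drawn triple on the right-hand side. The one group that is changed is the substituent on C5: a (methoxycarbonyl)methyl group in the one member, a difluoromethyl group in the other. On both sides it stands directly on C5, an atom whose bonds change: beside C3 in the diazo ketone, beside C7 in the ketene.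

Right-hand side less left-hand side, taken between the separate, relaxed molecules of the two sides: that is either member's reaction energy; only the medium changes; the reaction energies stay electronic and at B3LYP-D3(BJ)/def2-SVP; the four numbers rest on the structures optimised in the gas phase; lower means further towards the negative; at 1.0 kcal/mol or less apart, two reaction energies are too close to call.

Taken in the gas phase, the reaction energy is -20.3 kcal/mol in the (methoxycarbonyl)methyl member's case and -21.6 kcal/mol in the difluoromethyl member's: a difference of 1.3 kcal/mol, and the difluoromethyl member lies lower.

In a conductor-like polarizable continuum model of acetonitrile the reaction energy of the (methoxycarbonyl)methyl member is -18.3 kcal/mol and that of the difluoromethyl member -19.6 kcal/mol, so that the difluoromethyl member lies 1.3 kcal/mol lower.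

The difference, the difluoromethyl member's reaction energy less the (methoxycarbonyl)methyl member's, is what a formal exchange would cost or give: the difluoromethyl member's reaction forwards together with the (methoxycarbonyl)methyl member's backwards.

Putting the conductor-like model of acetonitrile in place of the gas phase shifts the (methoxycarbonyl)methyl member's reaction energy by +2.0 kcal/mol and the difluoromethyl member's by +2.0 kcal/mol: the difference stays at -1.3 kcal/mol, the same to the tenth.

From 108 reactions of this class 135 pairs were formed and counted: one reaction energy shifts by 2.5 kcal/mol and a pair's difference by 0.6 kcal/mol (median sizes); in eight pairs out of ten the difference changes by 1.0 kcal/mol at most; for the 63 pairs that can be ranked in the gas phase, the ranking in the conductor-like model of acetonitrile is the same in 50, reversed in none and too close to call in 13; that count includes this pair.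

For a pair of the class that was not counted, estimate the difference in the conductor-like model of acetonitrile by the one in the gas phase; eight times out of ten the two lie within 1.0 kcal/mol; the ranking is kept in 50 of 63 ranked pairs; for a single reaction energy the median shift is 2.5 kcal/mol, two times the difference's 0.6 kcal/mol or more; whether the continuum model is right in itself, these counts do not say.

The rule holds exactly here: the difference is the same to the tenth at both settings; the difluoromethyl member stays the lower member, in the gas phase and in the conductor-like model of acetonitrile.

How often such an estimate holds was counted on some computed cases of the class; for further cases it may hold less often.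

On the same geometries the more reliable ωB97M-V/def2-TZVP gives gas-phase reaction energies of -31.8 kcal/mol for the (methoxycarbonyl)methyl member and -33.1 kcal/mol for the difluoromethyl member.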